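Acylsilane pair, notes for later.

`COC[C:5](=[O:9])[Si:3](C)(C)C>>COC[C:5][O:9][Si:3](C)(C)C`

`C[Si:3](C)(C)[C:5](c1cccc(C#N)c1)=[O:9]>>C[Si:3](C)(C)[O:9][C:5]c1cccc(C#N)c1`

Taken from left to right as drawn, the one reaction is a 1,2-shift of silicon from carbon to oxygen in an acylsilane and so is the other.

The single change between the methoxymethyl member and the 3-cyanophenyl member is the group on C5. On the left-hand side of each reaction stands an acylsilane: C5 is double-bonded to O9 and singly bonded to the varied group and to Si3, which carries three methyl groups. On the right-hand side, Si3 is bonded to O9, and C5 has two bonds, one to O9 and one to the varied group. The bond changes are the same for both members: Si3-O9 forms, Si3-C5 breaks, and C5-O9 drops to a single bond. The varied group is on C5 on both sides, so it stands directly on an atom whose bonds change. In the methoxymethyl member, the methylene carbon of the group is bonded to C5, and the ether oxygen sits two bonds from C5. In the 3-cyanophenyl member, a carbon of the six-membered ring is bonded to C5, and the cyano group stands meta to that carbon.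

Either member's reaction energy is a difference between the reactant and the product, each at its lowest located minimum: right-hand side less left-hand side; the four numbers rest on the structures optimised at B3LYP-D3(BJ)/def2-SVP, on which the harmonic frequencies are computed at the same level; two reaction energies within 1.0 kcal/mol of each other are too close to call; otherwise the more negative one is named as the lower; the level B3LYP-D3(BJ)/def2-SVP and the gas phase are common to the four reaction energies; each free energy is that of ideal gases at 1 atm and 298.15 K. Taken in electronic energy, the reaction energy is 31.5 kcal/mol in the methoxymethyl member's case and 28.0 kcal/mol in the 3-cyanophenyl member's: the 3-cyanophenyl member is lower in reaction energy by 3.5 kcal/mol. The methoxymethyl member has a reaction energy of 30.7 kcal/mol in free energy, the 3-cyanophenyl member one of 26.9 kcal/mol: a difference of 3.8 kcal/mol, and the 3-cyanophenyl member lies lower. Run the 3-cyanophenyl member's reaction forwards and the methoxymethyl member's backwards, on paper: the energy of that exchange is the 3-cyanophenyl member's reaction energy less the methoxymethyl member's. The methoxymethyl member's reaction energy shifts by -0.8 kcal/mol between electronic energy and free energy; the 3-cyanophenyl member's shifts by -1.1 kcal/mol; that takes the difference from -3.5 kcal/mol to -3.8 kcal/mol: a change of 0.3 kcal/mol. For 98 pairs from 80 reactions of the class, the median shift of a reaction energy is 0.8 kcal/mol in size, the median change of a difference 0.4 kcal/mol; eight in ten differences change by 0.6 kcal/mol or less; ranking is possible in electronic energy for 47 pairs: in free energy the ranking comes out the same in 41, opposite in none, too close to call in 6; this pair is part of that count. If a further pair from the class is to be judged, carry the difference in electronic energy over unchanged; eight times out of ten the difference in free energy lies within 0.6 kcal/mol of that; in 41 of the 47 ranked pairs the lower member stays the same; single reaction energies are shifted at least twice as much, 0.8 kcal/mol against 0.4 kcal/mol in the median; whether the harmonic treatment is right in itself, these counts do not say. The rule, applied to this pair, misses by 0.3 kcal/mol, within the 0.6 kcal/mol allowed; and the 3-cyanophenyl member keeps the lower reaction energy from electronic energy to free energy.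

How often such an estimate holds was counted on some computed cases of the class; for further cases it may hold less often.

B3LYP-D3(BJ)/def2-SVP puts the electronic reaction energies too high: on the same geometries ωB97M-V/def2-TZVP gives +24.5 kcal/mol for the methoxymethyl member and +21.7 kcal/mol for the 3-cyanophenyl member.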